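The forecaster's first thought on seeing `C=[N:5][C:7](C)(C(N)=O)[O:1][CH3:9]` was that the four reacting atoms N5, C7, O1 and C9 would have to close up into a small ring at the transition state. It pictured the methyl carbon C9 being handed from the ether oxygen to the imine nitrogen inside that ring.

What the drawn structures say, for my own bookkeeping. In the reactant, C7 carries four things: the imine nitrogen N5, the methoxy oxygen O1, a methyl group and the amide group. C9 is the methyl carbon on O1. The products are `C=[N:5][CH3:9]` and `C[C:7](C(N)=O)=[O:1]`. So C9-N5 forms, C9-O1 breaks and N5-C7 breaks. C7-O1 rises to a double bond, which is the ketone carbonyl of the second product. One molecule goes in and two come out.

Now the reasoning behind the guesses. The forecaster reasoned that a methyl transfer in so small a ring could not reach the collinear arrangement that substitution at carbon prefers. It expected C9 to be attacked from the front side, with a very acute angle between nitrogen and oxygen as seen from C9. The forecaster judged that such a transition state should cost a great deal of energy, and that is where its guess for the barrier came from. It also expected the methyl group to be only weakly bound to both neighbours, so both partial bonds should be well stretched. The forecaster thought the breaking bond to oxygen should be the shorter of the two. The forming bond to nitrogen was expected to be slightly longer, since the forecaster reasoned that the lengthening of N5-C7 would pull nitrogen away from C9. On the position of the transition state, the forecaster saw no strong thermodynamic bias between the two sides and concluded that the saddle point should be central.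

Bond orders (Wiberg, IAO basis) and IAO charges are ours, at B3LYP-D3(BJ)/def2-SVP on the geometries of the RGD1 data set. The saddle point and the energies are that set's own: electronic energies at B3LYP-D3/TZVP in the gas phase, each side as the set optimised it, each molecule on its own. The set assigned the saddle point to this reaction with a trained classifier, and it reports no path followed from it at a DFT level.

Geometry comes before energy in these notes. For the new bond, the optimised saddle point has C9-N5 at 2.07 Å at the transition state. On that distance: the forecast of 2.10 Å for C9-N5 came out 0.03 Å too long, which counts as a hit. The methyl carbon's other contact is the one to oxygen, and the same structure shows C9-O1 at 2.09 Å. The forecast of 1.95 Å for C9-O1 came out 0.14 Å too short, which counts as a hit. The third changing single bond of the ring appears as N5-C7 at 1.50 Å.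

Bond orders next, for the same three bonds plus the growing carbonyl. Around C9 the analysis assigns a bond order of 0.45 for C9-N5 and a bond order of 0.43 for C9-O1. At C7 there are a bond order of 0.89 for N5-C7 and a bond order of 1.10 for C7-O1. Worth noting side by side: the bond order of C9-O1 at the transition state, 0.43, is smaller than that of N5-C7, 0.89.

How far has each bond come, as a share of its own change between reactant and products? For the two bonds at the methyl carbon: C9-N5 stands at 42% of its change in bond order at the transition state, and C9-O1 stands at 55% of its change in bond order. For the bond that splits the molecule in two: N5-C7 stands at 12% of its change in bond order. Setting that bond against each of the others, at the transition state, N5-C7 is less advanced than C9-N5, and at the transition state, C9-O1 is further along than N5-C7. The spread among the bonds is condensed into a synchronicity of 0.66 at the transition state. Averaged over the bonds, the three forming and breaking bonds have made 36% of their change in bond order on average at the transition state. As to where the saddle point sits between the two sides, the blind forecast that the transition state would be central does not hold: this is an early transition state.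

Energies to finish. The balance between the two sides is a reaction energy that comes to 1.2 kcal/mol. For the back reaction, imine plus ketoamide recombining, there is a reverse barrier of 60.4 kcal/mol above the separate products. In the forward direction the calculation gives a 61.6 kcal/mol barrier above the reactant. For the height of the climb, the blind forecast of 80.0 kcal/mol for the barrier came out 18.4 kcal/mol too high.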